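We put the step on the board, `CS(=O)(=O)[N:6]=[N+:3]=[N-:4].OC[C:2]#[CH:1]>>CS(=O)(=O)[n:6]1[n:3][n:4][cH:1][c:2]1CO`, and begin with the bonds that have to be made and broken: N6-C2 forms and N4-C1 forms. Those are the two new bonds, and the drawing marks none as broken outright. The chain of N6, N3 and N4 stays in one piece, and C1 stays joined to C2. The triple bond C2-C1 of `[CH:1]#[C:2]CO` ends as a bond of the new ring. N6-N3 and N3-N4, each drawn double in `CS(=O)(=O)[N:6]=[N+:3]=[N-:4]`, end as bonds of that ring too. N6 carries the sulfonyl group and C2 carries the hydroxymethyl group, so in `CS(=O)(=O)n1nncc1CO` these two groups stand on neighbouring atoms of a five-membered ring.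

As drawn, from left to right, this step is a 1,3-dipolar cycloaddition of an azide to an alkyne.

At the saddle point the reacting atoms N6, N3, N4, C1 and C2 form a ring of five atoms. We have that saddle point and the minima on both sides from an optimisation at B3LYP-D3(BJ)/def2-SVP, and every other level on our board is a single point on those geometries. How high is the barrier at the level of the geometry? What does the reaction energy come to there? And how far does each number differ at the other levels?

Unless the sentence names something else, read every energy as electronic energy at B3LYP-D3(BJ)/def2-SVP in the gas phase and every barrier as measured from the separated molecules. For our two starting molecules the calculation gives a barrier that comes to 4.9 kcal/mol in electronic energy above the separated molecules at B3LYP-D3(BJ)/def2-SVP in the gas phase. For the whole step we write down a -73.2 kcal/mol reaction energy in electronic energy between the separate, relaxed molecules of the two sides at B3LYP-D3(BJ)/def2-SVP in the gas phase.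

Now we turn to another level. Which barrier does B3LYP/6-31G(d) assign to this saddle point? On those geometries we get a barrier that comes to 11.9 kcal/mol in electronic energy above the separated molecules at B3LYP/6-31G(d)//B3LYP-D3(BJ)/def2-SVP in the gas phase. The step as a whole comes to a -65.4 kcal/mol reaction energy in electronic energy between the separate, relaxed molecules of the two sides at B3LYP/6-31G(d)//B3LYP-D3(BJ)/def2-SVP in the gas phase. From B3LYP-D3(BJ)/def2-SVP to B3LYP/6-31G(d)//B3LYP-D3(BJ)/def2-SVP the barrier, counted from the separated molecules, rises by 7.0 kcal/mol; both barriers are in electronic energy in the gas phase.

The remaining level on our board is ωB97M-V/def2-TZVP. What does it make of the saddle point and of the two sides? On the same geometries we now get a barrier that comes to 14.3 kcal/mol in electronic energy above the separated molecules at ωB97M-V/def2-TZVP//B3LYP-D3(BJ)/def2-SVP in the gas phase. Between the two sides of the equation we now write a -68.5 kcal/mol reaction energy in electronic energy between the separate, relaxed molecules of the two sides at ωB97M-V/def2-TZVP//B3LYP-D3(BJ)/def2-SVP in the gas phase. From B3LYP-D3(BJ)/def2-SVP to ωB97M-V/def2-TZVP//B3LYP-D3(BJ)/def2-SVP the barrier, counted from the separated molecules, rises by 9.4 kcal/mol; both barriers are in electronic energy in the gas phase.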